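Reading `Cl[C:5]#[N+:1][O-:6].C[C:4]1=[CH:3]CCCC1=O>>C[C@:4]12C(=O)CCC[C@H:3]1[O:6][N:1]=[C:5]2Cl`, the bonds that have to be made are C5-C4 and O6-C3, and neither partner loses a bond entirely. The step drawn here, read from left to right, is a 1,3-dipolar cycloaddition of a nitrile oxide to an alkene.

The nitrile oxide carries a chlorine on C5, which is triple-bonded to N1; N1 bears a formal positive charge, and the terminal O6 bears a formal negative charge. The alkene partner is a cyclohexenone, a six-membered carbon ring that holds a ketone, with the double bond C4-C3 inside the ring. C4 bears a methyl group and stands directly next to the carbonyl carbon, while C3 bears one hydrogen and is joined to a ring methylene. The oxygen end of the nitrile oxide is bonded to the hydrogen-bearing C3 in the product, and the chlorine-bearing carbon C5 to the methyl-bearing C4. C5-N1 drops to a double bond, and C4-C3 drops to a single bond. The product is a neutral bicycle in which a new five-membered ring shares C4-C3 with the six-membered ring. C3 and C4 are both stereocentres, each drawn with a defined configuration.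

Reaction energies are differences between the separate, relaxed molecules of the two sides; all energies are electronic energies in the gas phase; the geometries come from B3LYP-D3(BJ)/def2-SVP and stay the same at both levels. The reaction energy of this step is -48.5 kcal/mol at B3LYP-D3(BJ)/def2-SVP, -56.2 kcal/mol at ωB97M-V/def2-TZVP: a shift of -7.7 kcal/mol. For this class (1,539 counted steps), the shift has a median of -7.2 kcal/mol, eight of ten from -9.6 kcal/mol to -5.8 kcal/mol; this step, one of those counted, lies inside that span. For a further step of this class, take 7.2 kcal/mol off the value at B3LYP-D3(BJ)/def2-SVP, and the result estimates that step's reaction energy at ωB97M-V/def2-TZVP, allowing 2.4 kcal/mol (how far that span reaches from its median); such a margin covers the move from one level to the other and says nothing of the error left at the second. On this step: -48.5 kcal/mol less 7.2 kcal/mol gives -55.7 kcal/mol; at ωB97M-V/def2-TZVP the calculation gives -56.2 kcal/mol; the difference, 0.5 kcal/mol, is inside the margin.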